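`COc1cccc([S@:1]([CH2:2][CH:4]=[CH2:3])=[O:7])c1>>COc1cccc([S:1][O:7][CH2:3][CH:4]=[CH2:2])c1`

`COC(=O)c1ccc([S@:1]([CH2:2][CH:4]=[CH2:3])=[O:7])cc1>>COC(=O)c1ccc([S:1][O:7][CH2:3][CH:4]=[CH2:2])cc1`

The two reactions drawn here belong to one class: read from left to right, each is a [2,3]-sigmatropic rearrangement of an allylic sulfoxide or selenoxide (the Mislow-Evans type).

Both reactions share the same allyl chain and the same reacting atoms. In each reactant, the sulfur S1 carries three groups: an aryl ring, the oxygen O7 through a double bond as drawn, and the allyl chain through its methylene carbon C2. Along that chain, C2 is bonded to the methine carbon C4, and C4 is joined by a double bond to the terminal carbon C3. In both reactions the new bond C3-O7 forms and C2-S1 breaks. C3-C4 drops to a single bond, C4-C2 rises to a double bond, and S1-O7 drops to a single bond. At the transition state, S1, C2, C4, C3 and O7 form a ring of five atoms. The aryl ring stays on S1 throughout, and the one change between the reactions lies on that ring. The 3-methoxyphenyl member carries a methoxy group in the meta position, two ring bonds from the carbon bonded to S1. The 4-(methoxycarbonyl)phenyl member carries a methoxycarbonyl group in the para position, three ring bonds from that carbon. Each of these groups stands away from the reacting atoms and from their direct neighbours. Each product is an allyl sulfenate: S1 keeps its aryl ring and is singly bonded to O7, and O7 holds the allyl chain at C3, with the double bond between C4 and C2.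

For either member a barrier is the height above the reactant at its lowest located minimum; the barriers are told in electronic energy, in the gas phase; no structure is optimised anew for either level: the geometries are those of B3LYP-D3(BJ)/def2-SVP; a gap is called only where it is larger than 1.0 kcal/mol. For the 3-methoxyphenyl member the barrier at B3LYP/def2-SVP is 13.1 kcal/mol, for the 4-(methoxycarbonyl)phenyl member it is 11.4 kcal/mol, a gap of 1.7 kcal/mol with the 4-(methoxycarbonyl)phenyl member as the lower. At B3LYP-D3(BJ)/def2-SVP the barrier is 13.1 kcal/mol for the 3-methoxyphenyl member and 10.9 kcal/mol for the 4-(methoxycarbonyl)phenyl member; the 4-(methoxycarbonyl)phenyl member's is the lower by 2.2 kcal/mol. Between B3LYP/def2-SVP and B3LYP-D3(BJ)/def2-SVP the two barriers move by 0.0 kcal/mol (the 3-methoxyphenyl member) and -0.5 kcal/mol (the 4-(methoxycarbonyl)phenyl member); the gap between the two, counted as the 4-(methoxycarbonyl)phenyl member's barrier less the 3-methoxyphenyl member's, changes from -1.7 kcal/mol to -2.2 kcal/mol, by 0.5 kcal/mol. With 156 pairs of 125 reactions of this class counted, 0.9 kcal/mol is the median size of a barrier's move and 0.5 kcal/mol that of a gap's; eight of ten gaps move by 1.6 kcal/mol or less; among the 88 pairs with a called gap at B3LYP/def2-SVP the order is the same at B3LYP-D3(BJ)/def2-SVP for 72, the other way round for none and too close to call for 16; this pair is among those counted. Where a further pair of the class comes in, the gap at B3LYP-D3(BJ)/def2-SVP is usually found within 1.6 kcal/mol of the gap at B3LYP/def2-SVP; a barrier by itself moves by 0.9 kcal/mol in the median, more than a gap (0.5 kcal/mol) but less than twice as far; how true either level is lies outside these numbers. Here the gap moves by 0.5 kcal/mol and so lies within the 1.6 kcal/mol that eight of ten keep; and the order stands: the lower barrier is the 4-(methoxycarbonyl)phenyl member's at B3LYP/def2-SVP and at B3LYP-D3(BJ)/def2-SVP.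

How often such an estimate holds was counted on some computed cases of the class; for further cases it may hold less often.

The barriers are better taken from ωB97M-V/def2-TZVP, which on the same geometries gives 25.2 kcal/mol for the 3-methoxyphenyl member and 23.9 kcal/mol for the 4-(methoxycarbonyl)phenyl member.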